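Start with the groups on the reacting atoms, and read them off the reaction as drawn: `C[C:8]#[N+:5][O-:3].CC(=O)O[CH:9]=[C:7](C)C>>CC(=O)O[C@@H:9]1[O:3][N:5]=[C:8](C)[C:7]1(C)C`. The step drawn here, read from left to right, is a 1,3-dipolar cycloaddition of a nitrile oxide to an alkene.

What sits on the nitrile oxide? C8 bears a methyl group and is joined to N5 by a triple bond, and N5 is joined to O3 by a single bond. N5 carries the formal positive charge and O3 the formal negative charge, and O3 bears nothing else.

And what sits on the alkene? Its double bond joins C9 to C7, and you find different groups at its two ends. C9 bears one hydrogen and the oxygen of an acetate group, an ester oxygen standing directly on a reacting atom. C7 bears two methyl groups and no hydrogen.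

Which atoms of one molecule meet which atoms of the other? The labels tell you. C8, the carbon end of the nitrile oxide, meets C7, the carbon with the two methyl groups, and the new bond C8-C7 forms. O3, the oxygen end, meets C9, the carbon with the acetate group, and the new bond O3-C9 forms. C7-C9 drops to a single bond, and C8-N5, triple as drawn in the nitrile oxide, is a double bond in the product.

What is new in the product? It has a ring of five atoms, made up of C7, C8, N5, O3 and C9, and it carries no formal charge. C7 now bears two methyl groups and two ring bonds. C9 bears its hydrogen, its acetate oxygen and two ring bonds, and it is a stereocentre as drawn.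

Electronic energies in the gas phase, barriers from the separated molecules; both levels on geometries from B3LYP-D3(BJ)/def2-SVP. From B3LYP/def2-SVP to B3LYP-D3(BJ)/def2-SVP this step's barrier goes from 20.8 kcal/mol to 12.6 kcal/mol: by -8.2 kcal/mol. Among the 1,453 steps of its class computed alike the median move is -7.7 kcal/mol; between -9.1 kcal/mol and -6.3 kcal/mol lie eight of ten: this step lies inside that span. For a next step of this class computed alike: add the class's median to the barrier at B3LYP/def2-SVP and allow for 1.4 kcal/mol: so near the sum came to the barrier at B3LYP-D3(BJ)/def2-SVP in eight of ten or more of these steps. Held against this step: the sum, 13.1 kcal/mol, lies 0.5 kcal/mol from the barrier at B3LYP-D3(BJ)/def2-SVP, 12.6 kcal/mol: inside the allowance.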